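Which bonds change in `CC(=O)N(C)c1cccc([C:5]2=[CH:3][C:6](=[O:4])[C:7](=[O:8])[O:10]2)c1>>CC(=O)N(C)c1cccc([C:5]([CH:3]=[C:6]=[O:4])=[O:10])c1.[C-:7]#[O+:8]`, and what is each molecule on the two sides of the arrow?

O10-C7 and C7-C6 are the two bonds that have to break, and no bond joins two atoms that were apart in the reactant. The step drawn here, read from left to right, is a loss of carbon monoxide from a furan-2,3-dione to an alpha-oxoketene.

The reactant, `CC(=O)N(C)c1cccc([C:5]2=[CH:3][C:6](=[O:4])[C:7](=[O:8])[O:10]2)c1`, is a five-membered ring of four carbons and one oxygen. C7 stands between O10 and C6 and is the one atom shared by both breaking bonds; it carries O8 as a carbonyl oxygen. The ring's carbon-carbon double bond lies between C3 and C5. C3 bears one hydrogen. C5 bears a benzene ring, and meta to C5 on that benzene ring stands an acetamide group whose nitrogen also carries a methyl group.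

The product side has two molecules. One is carbon monoxide, `[C-:7]#[O+:8]`, made up of C7 and O8, and C7-O8 rises to a triple bond. The other, `CC(=O)N(C)c1cccc([C:5](=[O:10])[CH:3]=[C:6]=[O:4])c1`, is an open chain, with the ring gone. In this chain O10-C5 rises to a double bond, and C5 is now a ketone carbon attached to the benzene ring. C3-C5 drops to a single bond. C6-C3 rises to a double bond, and C3, C6 and O4 form the ketene unit at the end of the chain.

Each reaction energy is the difference between the separate, relaxed molecules of the two sides: what the product side has, less what the reactant side has; energies, geometries and harmonic frequencies alike come from B3LYP-D3(BJ)/def2-SVP, gas phase; in this class one molecule becomes two. This step's reaction energy is 22.4 kcal/mol in electronic energy and 18.0 kcal/mol with zero-point energy: a correction of -4.4 kcal/mol. The correction is a change in zero-point energy, the energy that every vibration keeps even at absolute zero: where one molecule splits, some of its vibrations turn into translation and rotation of the two parts, which takes from the product side's zero-point energy. Leaving the class aside and counting all 8,144 computed steps in which one molecule becomes two, none larger than 24 non-hydrogen atoms, the correction has a median of -3.8 kcal/mol, and four in five lie between -5.0 kcal/mol and -2.4 kcal/mol; for a step whose class is not counted, that gives: electronic reaction energy less 3.8 kcal/mol, margin 1.4 kcal/mol. Narrowed to this class (350 counted steps) the median correction is -4.3 kcal/mol and four in five fall between -4.5 kcal/mol and -3.9 kcal/mol; the step told here stands inside that range. The reaction energy with zero-point energy of a further step of this class is estimated by its electronic reaction energy less 4.3 kcal/mol, the margin being 0.4 kcal/mol, as far as that range reaches from the median; what the margin covers is the correction's spread, not the error of a reaction energy. The coarser rule, worked on this step, gives 18.6 kcal/mol where the calculation has 18.0 kcal/mol: 0.6 kcal/mol apart, inside the coarser rule's margin of 1.4 kcal/mol. The class's rule on this step: 22.4 kcal/mol less 4.3 kcal/mol gives 18.1 kcal/mol, 0.1 kcal/mol from the computed 18.0 kcal/mol, inside the class's margin of 0.4 kcal/mol; of the two the class's rule lands nearer. With the geometries unchanged, a better level, ωB97M-V/def2-TZVP, gives this step an electronic reaction energy of +14.2 kcal/mol.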